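`c1(cc2c([n:4][c:2]1[N:5]1[CH2:3][CH2:8][CH:1]([CH2:7][CH2:9]1)[n:6]1c3c(cc(cc3)Cl)[nH]c1=O)n(cc(c2=O)C(=O)O)C1CC1)[N+]([O-])=O`

The part that moves is the saturated ring C3-C8-C1-C7-C9-N5 of `c1(cc2c([n:4][c:2]1[N:5]1[CH2:3][CH2:8][CH:1]([CH2:7][CH2:9]1)[n:6]1c3c(cc(cc3)Cl)[nH]c1=O)n(cc(c2=O)C(=O)O)C1CC1)[N+]([O-])=O`. The motion is a piperidine ring passing out of its chair. Within that ring, C3 and C9 are methylene groups bonded to N5, C8 and C7 are methylene groups bonded to the methine carbon C1, and C1 stands across the ring from N5. OrbMol v2 (a neural network potential) supplied both geometries and energies. The ring carries its substituents at these opposite corners. N5 is bonded to the aromatic carbon C2 of a pyridine ring, and that ring is fused to a pyridone bearing a carboxylic acid and, on its nitrogen, a cyclopropyl group. C2 has the ring nitrogen N4 on one side and a carbon with a nitro group on the other, which gives the aromatic face of N5 neighbours of quite different kinds. C1 is bonded to N6, a nitrogen of a benzimidazolone, a bicyclic urea whose benzene ring holds a chlorine. Neither substituent is part of the folding ring, yet each one travels with it. The drawing leaves several matters open. Does N6 stand axial or equatorial on C1 at the start? What forms does the ring adopt at the two minima? How far does the ring pucker along the way? Does N5 stay pyramidal or go flat as the ring folds? How far does the ring turn about C2-N5? What does the motion cost, and where does it end?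

N6 on C1 is equatorial in the starting chair. From the chair the ring passes to a boat-like form. The total pucker of the ring moves from 0.55 Å through 0.57 Å at the saddle point to 0.74 Å. The angle sum at N5 reads 359° at the saddle, against about 350° in the chair and about 355° in the boat-like form. The tilt about C2-N5, counted from flat, is about 20° at the transition state.

Barriers count from the starting minimum, in gas-phase electronic energy, if nothing else is said. The forward step carries an 8.6 kcal/mol barrier in electronic energy and a barrier of 8.7 kcal/mol in free energy at 298 K, Grimme's treatment of low modes. The path started from one initial conformer. The second minimum sits 4.2 kcal/mol above the first in electronic energy. The potential was fitted to ωB97M-V/def2-TZVPD. In free energy at 298 K the end lies at 3.9 kcal/mol against the start. The end point sits behind a return barrier of 4.4 kcal/mol in electronic energy. This is the first leg of a ring inversion; the way on to the other chair was not computed.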